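`C1CC12[CH:8]=[CH:2][CH:6]=[CH:7]2.c1coc(C[CH:5]=[O:4])n1`

What does it do to the barrier if the aldehyde carries a methoxymethyl group in place of an oxazol-2-yl group?

Start with the ring of six atoms in which the bonds change, C8, C2, C6, C7, O4 and C5, and trace it in the reaction as drawn for the oxazol-2-yl member: `C1CC12[CH:8]=[CH:2][CH:6]=[CH:7]2.c1coc(C[CH:5]=[O:4])n1>>c1coc(C[C@@H:5]2[C@H:8]3C4(CC4)[C@H:7]([CH:6]=[CH:2]3)[O:4]2)n1`. Four of those atoms, C8, C2, C6 and C7, belong to the diene `[CH:2]1=[CH:8]C2([CH:7]=[CH:6]1)CC2`, and the other two, C5 and O4, are the carbonyl pair of the aldehyde `[O:4]=[CH:5]Cc1ncco1`. Walk round the ring with a pencil. Two bonds form, C8-C5 and C7-O4. In the drawing, C8-C2 and C6-C7 each drop to a single bond, C2-C6 rises to a double bond, and C5-O4 drops to a single bond.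

Now the one change. The other aldehyde is `COCC[CH:5]=[O:4]`, and the diene stays as it was. In both aldehydes C5 carries a methylene, and the varied group sits on that methylene. The group stands on no reacting atom, then, and a methylene lies between it and C5.

That leaves some plain questions. How high is the barrier in each member? How far has each new bond come at the transition state? Where does each reaction end?

For the energies, unless something else is named, an energy here is an electronic energy at ωB97M-V/def2-TZVP on geometries from B3LYP-D3(BJ)/def2-SVP in the gas phase and a barrier is counted from the separated molecules. With the group swapped on that methylene, going from the methoxymethyl member to the oxazol-2-yl member lowers the barrier in electronic energy above the separated molecules at ωB97M-V/def2-TZVP//B3LYP-D3(BJ)/def2-SVP in the gas phase by 5.0 kcal/mol, from 23.7 kcal/mol to 18.7 kcal/mol.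

Now look inside each transition state. The reacting atoms of the oxazol-2-yl member form a ring of six atoms, endo, and those of the methoxymethyl member form a ring of six atoms, endo. For talk of how far a bond has come, bond orders are Wiberg bond orders in the IAO basis, at B3LYP-D3(BJ)/def2-SVP. The methylene hangs on C5. The bond at that carbon, C8-C5, is the one to take up next, and then C7-O4, at the oxygen of the same carbonyl. Has C8-C5 moved further than C7-O4 in each member? At the transition state of the oxazol-2-yl member, C7-O4 is less advanced than C8-C5. Likewise, at the transition state of the methoxymethyl member, C7-O4 is less advanced than C8-C5.

And when the members are set next to each other, how far has each bond come, and how evenly? The two members are about the same in the mean share of their change in bond order that the two forming bonds have made, the share of its change in bond order that C8-C5 has made, the share of its change in bond order that C7-O4 has made and the synchronicity, all at the transition state. As for the place along the path, the transition state is central in both members.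

The step ends at the product, `C1=C[C@H]2[C@@H](Cc3ncco3)O[C@@H]1C21CC1` for the oxazol-2-yl member and `COCC[C@@H]1O[C@@H]2C=C[C@H]1C21CC1` for the methoxymethyl member. On the energy of that end point, the reaction energy in electronic energy between the separate, relaxed molecules of the two sides at ωB97M-V/def2-TZVP//B3LYP-D3(BJ)/def2-SVP in the gas phase for the methoxymethyl member, -8.0 kcal/mol, is higher than that for the oxazol-2-yl member, -10.6 kcal/mol.

One last pair of barriers belongs here: the barrier in electronic energy above the separated molecules at B3LYP-D3(BJ)/def2-SVP in the gas phase for the oxazol-2-yl member, 15.3 kcal/mol, is lower than that for the methoxymethyl member, 20.5 kcal/mol.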